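Ethyl member: `CC[C:8]1=[CH:2][CH:9]=[CH:1][S:5][C:7]1(C)C>>CC[C:8](/[CH:2]=[CH:9]\[CH:1]=[S:5])=[C:7](C)C`. Hydrogen member: `C[C:7]1(C)[CH:8]=[CH:2][CH:9]=[CH:1][S:5]1>>C[C:7](C)=[CH:8]/[CH:2]=[CH:9]\[CH:1]=[S:5]`.

The two reactions shown share their class: either one, taken from left to right as drawn, is a six-electron ring opening of a 2H-thiopyran, in which the bond from sulfur to the saturated ring carbon breaks, to an open-chain thiocarbonyl compound with a cis middle double bond.

One swap separates the two: C8 carries an ethyl group in the ethyl member and a hydrogen atom in the hydrogen member. Everything else in the drawings is the same, atom for atom, so the bond changes can be noted once for both. Left-hand side of each reaction: a six-membered ring running S5, C1, C9, C2, C8, C7 and back to S5, with C7 as the saturated carbon bearing two methyl groups. Right-hand side: an open chain, with S5 at one end, bonded to C1 alone, then C9, C2 and C8, and C7 at the other end. S5-C7 breaks, so no ring remains on the right. S5-C1 rises to a double bond, C7-C8 rises to a double bond, and C2-C9 rises to a double bond. C8-C2 drops to a single bond, and C9-C1 drops to a single bond. Where the swapped group sits, on both sides: directly on C8, an atom whose bonds change. C7, the carbon that parts from sulfur, is its neighbour.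

Neither the level nor the medium changes: each number is a reaction energy at B3LYP-D3(BJ)/def2-SVP in the gas phase; right-hand side less left-hand side, taken between the reactant and the product, each at its lowest located minimum: that is either member's reaction energy; lower means further towards the negative; at 1.0 kcal/mol or less apart, two reaction energies are too close to call; the same structures, optimised at B3LYP-D3(BJ)/def2-SVP, are used for both kinds of energy, and the harmonic frequencies come from that level; in the free energies the temperature is 298.15 K and each molecule is an ideal gas at 1 atm.

The ethyl member's reaction energy in electronic energy amounts to 16.9 kcal/mol, the hydrogen member's to 10.9 kcal/mol, so that the hydrogen member lies 6.0 kcal/mol lower.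

Taken in free energy, the reaction energy is 13.6 kcal/mol in the ethyl member's case and 7.8 kcal/mol in the hydrogen member's: a difference of 5.8 kcal/mol, and the hydrogen member lies lower.

The difference, the hydrogen member's reaction energy less the ethyl member's, is what a formal exchange would cost or give: the hydrogen member's reaction forwards together with the ethyl member's backwards.

On going from electronic energy to free energy the reaction energy of the ethyl member shifts by -3.3 kcal/mol, the one of the hydrogen member by -3.1 kcal/mol; that takes the difference from -6.0 kcal/mol to -5.8 kcal/mol: a change of 0.2 kcal/mol.

The count for this class covers 222 pairs built from 205 reactions: the median sizes are 2.8 kcal/mol for the shift of a reaction energy and 0.3 kcal/mol for the change of a difference; in eight pairs out of ten the change stays at 0.6 kcal/mol or less; a lower member can be named in electronic energy in 181 pairs: in free energy the same member is lower in 171, the other in none, and the call is too close in 10; this pair was itself counted for the class.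

In the case of one more pair from this class, take the difference in free energy to be its value in electronic energy: within 0.6 kcal/mol of that value eight times out of ten; the lower member stays the lower in 171 of 181 pairs that can be ranked; for a single reaction energy the median shift is 2.8 kcal/mol: at least twice a difference's 0.3 kcal/mol; what is measured is the change of the kind of energy, not the error of the harmonic treatment.

The rule, applied to this pair, misses by 0.2 kcal/mol, within the 0.6 kcal/mol allowed; the ranking is the same both times: the hydrogen member lies lower in electronic energy and in free energy.

How often such an estimate holds was counted on some computed cases of the class; for further cases it may hold less often.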